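What may be taken from the drawing alone, before any number is admitted? The reaction as drawn is `CCC/[C:8](C)=[S+:1]/[O-:2].N#CC[C:5]#[CH:3]>>CCC[C@:8]1(C)[S:1][O:2][CH:3]=[C:5]1CC#N`. C8 carries a methyl group and a propyl group and is double-bonded to S1, which carries O2. In the other partner, C3 is the alkyne end that bears hydrogen, and C5 bears a methylene group with the cyano group on it. The step drawn here, read from left to right, is a 1,3-dipolar cycloaddition of a sulfine (a thiocarbonyl oxide) to an alkyne. This sulfine has two forms, and this step starts from the one with the larger group on carbon across from the oxygen; its barrier and reaction energy count from that form alone.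

Which bonds have to change? Two bonds form, C8-C5 and O2-C3, and in the product they close a ring of five atoms: C8, S1, O2, C3 and C5. C8-S1 drops to a single bond. C5-C3 is drawn triple on the left and double on the right.

Where was the saddle point found? It and the minima on both sides were optimised at B3LYP-D3(BJ)/def2-SVP, and every remaining level is a single point on those structures. At that saddle point the reacting atoms form a ring of five atoms. How high is the barrier at each level, and how far apart do the numbers stand? And the reaction energy?

Before any figure is accepted, its terms must be plain: what follows is electronic energy at B3LYP-D3(BJ)/def2-SVP in the gas phase, with each barrier counted from the separated molecules, wherever nothing else is named.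

Begin with a second functional on the same basis set: in electronic energy in the gas phase, the change from B3LYP-D3(BJ)/def2-SVP to PBE0-D3(BJ)/def2-SVP//B3LYP-D3(BJ)/def2-SVP moves the barrier, counted from the separated molecules, by 0.3 kcal/mol: the two values count as about the same. Now that functional on its other basis set: in electronic energy in the gas phase, the change from B3LYP-D3(BJ)/def2-SVP to PBE0-D3(BJ)/def2-TZVP//B3LYP-D3(BJ)/def2-SVP raises the barrier, counted from the separated molecules, by 7.1 kcal/mol. Then a further functional, on the first of its two basis sets: in electronic energy in the gas phase, the change from B3LYP-D3(BJ)/def2-SVP to M06-2X/6-31G(d)//B3LYP-D3(BJ)/def2-SVP raises the barrier, counted from the separated molecules, by 2.9 kcal/mol. On the second of those basis sets, in electronic energy in the gas phase, the change from B3LYP-D3(BJ)/def2-SVP to M06-2X/6-311+G(d,p)//B3LYP-D3(BJ)/def2-SVP raises the barrier, counted from the separated molecules, by 5.2 kcal/mol. One level remains: in electronic energy in the gas phase, the change from B3LYP-D3(BJ)/def2-SVP to ωB97M-V/def2-TZVP//B3LYP-D3(BJ)/def2-SVP raises the barrier, counted from the separated molecules, by 10.1 kcal/mol.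

Those are differences; what are the barriers themselves? The reference point is a 14.4 kcal/mol barrier above the separated molecules, in electronic energy at B3LYP-D3(BJ)/def2-SVP in the gas phase. Taking the levels in the same order, the calculation then has a 14.1 kcal/mol barrier above the separated molecules, in electronic energy at PBE0-D3(BJ)/def2-SVP//B3LYP-D3(BJ)/def2-SVP in the gas phase. Next comes a 21.5 kcal/mol barrier above the separated molecules, in electronic energy at PBE0-D3(BJ)/def2-TZVP//B3LYP-D3(BJ)/def2-SVP in the gas phase. The following figure is a 17.3 kcal/mol barrier above the separated molecules, in electronic energy at M06-2X/6-31G(d)//B3LYP-D3(BJ)/def2-SVP in the gas phase. After it stands a 19.6 kcal/mol barrier above the separated molecules, in electronic energy at M06-2X/6-311+G(d,p)//B3LYP-D3(BJ)/def2-SVP in the gas phase. The remaining figure is a 24.5 kcal/mol barrier above the separated molecules, in electronic energy at ωB97M-V/def2-TZVP//B3LYP-D3(BJ)/def2-SVP in the gas phase.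

That leaves the other end of the path: what does the step release between its two sides, level by level? The reference point here is a reaction energy that comes to -61.4 kcal/mol between the separate, relaxed molecules of the two sides, in electronic energy at B3LYP-D3(BJ)/def2-SVP in the gas phase. In the same order, the next figure is a reaction energy that comes to -68.4 kcal/mol between the separate, relaxed molecules of the two sides, in electronic energy at PBE0-D3(BJ)/def2-SVP//B3LYP-D3(BJ)/def2-SVP in the gas phase. Then comes a reaction energy that comes to -51.4 kcal/mol between the separate, relaxed molecules of the two sides, in electronic energy at PBE0-D3(BJ)/def2-TZVP//B3LYP-D3(BJ)/def2-SVP in the gas phase. The list continues with a reaction energy that comes to -65.3 kcal/mol between the separate, relaxed molecules of the two sides, in electronic energy at M06-2X/6-31G(d)//B3LYP-D3(BJ)/def2-SVP in the gas phase. After it stands a reaction energy that comes to -58.8 kcal/mol between the separate, relaxed molecules of the two sides, in electronic energy at M06-2X/6-311+G(d,p)//B3LYP-D3(BJ)/def2-SVP in the gas phase. The remaining figure is a reaction energy that comes to -49.8 kcal/mol between the separate, relaxed molecules of the two sides, in electronic energy at ωB97M-V/def2-TZVP//B3LYP-D3(BJ)/def2-SVP in the gas phase.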